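`C[Si](C)(C)[C@H:8]1[CH:2]=[CH:4][O:1]1>>C[Si](C)(C)/[CH:8]=[CH:2]/[CH:4]=[O:1]`

`COC(=O)c1ccc([C@H:8]2[CH:2]=[CH:4][O:1]2)cc1>>COC(=O)c1ccc(/[CH:8]=[CH:2]/[CH:4]=[O:1])cc1`

The two reactions shown share their class: either one, taken from left to right as drawn, is a four-electron ring opening of a 2H-oxete.

The one change between the two structures is the group on C8: the trimethylsilyl member carries a trimethylsilyl group there, bound through silicon, and the 4-(methoxycarbonyl)phenyl member carries a 4-(methoxycarbonyl)phenyl group, bound through a ring carbon. On the left-hand side of each reaction stands a four-membered ring of one oxygen and three carbons. In that ring O1 is bound to C4 and to C8, a double bond joins C2 and C4, and a single bond joins C2 and C8. On the right-hand side stands an open chain with an aldehyde group at one end and the varied group at the other. In both members O1-C8 breaks, and O1 is bound to C4 alone on the right-hand side. O1-C4 rises to a double bond, C2-C8 rises to a double bond, and C4-C2 drops to a single bond. C8 is itself an atom whose bonds change, and the varied group sits directly on it on both sides. In the 4-(methoxycarbonyl)phenyl member the ester group stands further off, para to the ring carbon bound to C8.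

A difference of 1.0 kcal/mol or less is too close to call; above that, the lower reaction energy is the more negative or less positive one; for both members the reaction energy is taken between the reactant and the product, each at its lowest located minimum, right-hand side less left-hand side; only the level changes; the reaction energies stay electronic and in the gas phase; the same structures, those optimised at B3LYP-D3(BJ)/def2-SVP, are used at both levels.

Taken at B3LYP-D3(BJ)/def2-SVP, the reaction energy is -30.5 kcal/mol in the trimethylsilyl member's case and -33.8 kcal/mol in the 4-(methoxycarbonyl)phenyl member's: the 4-(methoxycarbonyl)phenyl member is lower in reaction energy by 3.3 kcal/mol.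

For the reaction energy at B3LYP-D3(BJ)/def2-TZVP the calculation returns -32.6 kcal/mol for the trimethylsilyl member and -35.3 kcal/mol for the 4-(methoxycarbonyl)phenyl member; the 4-(methoxycarbonyl)phenyl member's reaction energy is the lower of the two, by 2.7 kcal/mol.

Subtracting the trimethylsilyl member's reaction energy from the 4-(methoxycarbonyl)phenyl member's gives the energy of a formal exchange: the 4-(methoxycarbonyl)phenyl member's reaction forwards, the trimethylsilyl member's backwards.

Putting B3LYP-D3(BJ)/def2-TZVP in place of B3LYP-D3(BJ)/def2-SVP shifts the trimethylsilyl member's reaction energy by -2.1 kcal/mol and the 4-(methoxycarbonyl)phenyl member's by -1.5 kcal/mol; that takes the difference from -3.3 kcal/mol to -2.7 kcal/mol: a change of 0.6 kcal/mol.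

Within the class (367 counted pairs from 263 reactions), this change of level shifts a reaction energy by 0.9 kcal/mol and the difference within a pair by 0.6 kcal/mol, median sizes; in eight pairs out of ten the difference changes by at most 1.2 kcal/mol; a lower member can be named at B3LYP-D3(BJ)/def2-SVP in 302 pairs: at B3LYP-D3(BJ)/def2-TZVP the same member is lower in 285, the other in none, and the call is too close in 17; this pair is one of the pairs counted for the class.

In the case of one more pair from this class, estimate the difference at B3LYP-D3(BJ)/def2-TZVP by the one at B3LYP-D3(BJ)/def2-SVP; eight times out of ten the two lie within 1.2 kcal/mol; the lower member stays the lower in 285 of 302 pairs that can be ranked; a difference changes by 0.6 kcal/mol in the median, a reaction energy on its own shifts by 0.9 kcal/mol: more, though not twice as much; the counts compare one setting with the other and give no verdict on either level.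

This pair: a change of 0.6 kcal/mol in the difference, within the 1.2 kcal/mol that covers eight pairs in ten; and the 4-(methoxycarbonyl)phenyl member keeps the lower reaction energy from B3LYP-D3(BJ)/def2-SVP to B3LYP-D3(BJ)/def2-TZVP.

How often such an estimate holds was counted on some computed cases of the class; for further cases it may hold less often.

With the geometries unchanged, a better level, ωB97M-V/def2-TZVP, gives reaction energies of -27.5 kcal/mol for the trimethylsilyl member and -28.3 kcal/mol for the 4-(methoxycarbonyl)phenyl member. By those values the two reaction energies are too close to rank.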